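The forecaster thought first of polarity on seeing the two structures. What has to be known before anything else is what those structures are: `C(=C/C)(/C(=O)O[C@@H]1[C@@]2(C)[C@@H](C=CC2=O)[C@H](C)[C@@H]2[C@H](OC(CC(C)(C)O)=O)[C@H]1[C:3](C(C2)=O)=[CH2:1])C.[N:5](C)([CH2:7])C>>C(/C)(C(O[C@@H]1[C@]2(C)C(C=C[C@H]2[C@@H]([C@H]2CC(=O)[C:3]([C@@H]1[C@H]2OC(=O)CC(C)(C)O)[CH2:1][CH2:7][N:5](C)C)C)=O)=O)=C\C`. The drawing shows an attack of a carbon radical at the unsubstituted end of an alkene that bears a carbonyl group. C7 of the dimethylaminomethyl radical is the carbon that bonds to C1, the methylene end of the substrate. So C1-C7 forms, C1-C3 falls to a single bond, and the product carries its unpaired electron on C3, next to the ketone carbonyl.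

What would decide the height of the barrier? The forecaster reasoned that the nitrogen lone pair would make the radical electron-rich. It reasoned that the carbonyl would lower the acceptor orbital of the alkene and put its largest coefficient on C1. The forecaster judged the terminal methylene C1 to be open to attack. The forecaster concluded that the transition state should be early. Loss of some nitrogen lone-pair donation during the attack was thought to keep the electronic barrier from vanishing. The forecaster argued that tightening the soft modes between the two partners would add some free energy on top. What about the forming bond? The forecaster inferred that an early transition state would mean a long distance between C1 and C7.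

Those are the claims; what can test them? As to what stands behind each figure, energies are gas-phase free energy (low modes treated after Grimme, at 298 K and 1 atm), measured from the partners' complex. The neural network potential OrbMol v2 supplied the energies and coordinates.

How high, then, is the barrier? The calculation finds a barrier of 3.0 kcal/mol. The blind forecast of 5.0 kcal/mol for the barrier came out 2.0 kcal/mol too high. The barrier starts from a single conformer and arrangement of the partners, and a lower one may exist.

What has happened to the double bond of the substrate at the saddle point? Three optimised structures answer that question, with a C1-C3 length of 1.33 Å at the start of the path, a C1-C3 distance of 1.36 Å at the saddle and a C1-C3 distance of 1.49 Å at the product end.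

And the bond between N5 and C7, drawn single on both sides? Its computed values are an N5-C7 distance of 1.37 Å at the path's reactant end, an N5-C7 distance of 1.36 Å in the transition structure and an N5-C7 distance of 1.45 Å at the product end.

What is the energy of the whole step? The step comes out with a reaction energy of -20.8 kcal/mol between the two end minima.

One question remains: how far apart are C1 and C7 at the transition state? The new bond shows a C1-C7 length of 1.55 Å in the path's last minimum and a C1-C7 distance of 2.49 Å at the saddle point. The guess of 2.40 Å for C1-C7 ended up 0.09 Å too short. The potential approximates ωB97M-V/def2-TZVPD.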